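The question: in `COB(OC)[C@@H]1[C@@H](C)[C@H:8]2[C:1](=O)[O:9][C@@H:2]1[CH:7]=[CH:5]2>>O=[C:1]=[O:9].COB(OC)[C@@H]1[C@@H](C)[CH:8]=[CH:5][CH:7]=[CH:2]1`, which bonds change, and how high is the barrier of this step?

Two bonds have to be broken, C8-C1 and C2-O9; no bond has to be made between atoms that are not already bonded. Of the bonds that remain, C8-C5 rises to a double bond, C7-C2 rises to a double bond, O9-C1 rises to a double bond, and C5-C7 drops to a single bond.

The structure of the reactant, `COB(OC)[C@@H]1[C@@H](C)[C@@H:8]2[CH:5]=[CH:7][C@H:2]1[O:9][C:1]2=O`, shows where these bonds lie. It is a bridged lactone with C8 and C2 as its two bridgehead carbons, and three bridges join them. The lactone bridge runs through C1 and O9: C1 is bonded to C8 and carries the carbonyl oxygen, and O9 is bonded to C2. The second bridge holds the alkene carbons, with C5 on C8 and C7 on C2. The third bridge holds two saturated carbons: the one on C2 bears the dimethoxyboryl group, and the one on C8 bears the methyl group. None of the bonds to these two carbons stands among those that change.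

C1 already has a double bond to its carbonyl oxygen. With O9-C1 a double bond as well, C1 and its two oxygens leave as carbon dioxide, `O=C=O`. The six-membered carbon ring made up of C8, C5, C7, C2 and the two saturated carbons stays intact. It has one double bond in the reactant and two in the product `COB(OC)[C@H]1[CH:2]=[CH:7][CH:5]=[CH:8][C@@H]1C`, where C8-C5 and C7-C2 are the double bonds and the single bond C5-C7 links them. C8 and C2 start as saturated bridgeheads and end as alkene carbons.

Energies are electronic, at B3LYP-D3(BJ)/def2-SVP; the barrier is counted from the minimum at the reactant end of the path; each number in a solvent rests on single points at the gas-phase geometries and is set against the gas phase; 0.5 kcal/mol or less counts as about the same. For this step the calculation finds a barrier of 30.1 kcal/mol in the gas phase. In the conductor-like model acetonitrile lowers the barrier by 3.0 kcal/mol and toluene lowers it by 1.5 kcal/mol. In SMD acetonitrile lowers the barrier by 2.5 kcal/mol and toluene lowers it by 1.2 kcal/mol. Which of the two continuum models is used, the conductor-like one or SMD, moves the barrier by no more than 0.5 kcal/mol for either solvent. The charges are IAO charges. The labelled atoms are the bridgehead carbons C8 and C2, the alkene carbons C5 and C7, and C1 and O9 of the lactone bridge; at them C8-C1 and C2-O9 break, C8-C5, C7-C2 and O9-C1 each rise to a double bond, and C5-C7 drops to a single bond. At the transition state the labelled atoms bear about as much charge, signs aside, as at the reactant end of the path. Of every 100 steps computed alike whose labelled atoms bear about as much charge, signs aside, at the transition state, acetonitrile in the conductor-like model lowers the barrier in 47, leaves it about the same in 35 and raises it in 18: this step is one of the 47 with the lower barrier; in SMD acetonitrile lowers this step's barrier. On the same geometries the more reliable ωB97M-V/def2-TZVP gives this step a gas-phase barrier of 37.4 kcal/mol.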